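`C[C:9](N/[C:6](C)=[CH:3]/O)=[O:7]`

You begin with the ring of four atoms at the saddle point, C9, C6, C3 and O7, in this reaction: `C[C:9](N/[C:6](C)=[CH:3]/O)=[O:7]>>C[C:9]12N[C:6]1(C)[CH:3](O)[O:7]2`.

The steps of one class all share one pattern of changing bonds between the same elements; in this step a carbon-carbon bond forms, a carbon-oxygen bond forms, a carbon-carbon double bond becomes a single bond and a carbon-oxygen double bond becomes a single bond; the members are steps that start from one molecule, taken from a public data set and computed anew. The sorting looks at the changing bonds and at which of them share an atom, at nothing beyond in the molecule; the members hold up to 9 non-hydrogen atoms.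

What do you have at the start? The reactant `C[C:9](=[O:7])N/[C:6](C)=[CH:3]/O` is one open chain. C9 is the carbonyl carbon of an amide: it bears a methyl group, is double-bonded to O7 and is joined to the nitrogen. That nitrogen carries one hydrogen and links to C6. C6 bears a second methyl group and is double-bonded to C3, and C3 carries a hydroxyl group and one hydrogen.

Which bonds change? C9-C6 forms, between the carbonyl carbon and the methyl-bearing alkene carbon. C3-O7 forms, between the hydroxyl-bearing carbon and the carbonyl oxygen. C6-C3 drops to a single bond, and C9-O7 drops to a single bond.

What is new in the product `C[C:9]12N[C:6]1(C)[CH:3](O)[O:7]2`? Two rings share the C9-C6 bond: a three-membered ring closes through the nitrogen, and a second ring closes through C3 and O7. C9 and C6 now each bear four single bonds, O7 links C9 to C3 as a ring oxygen, and C3 bears its hydroxyl group, one hydrogen and O7.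

One level throughout, B3LYP-D3(BJ)/def2-SVP, gas phase, geometries and harmonic frequencies included; in this class one molecule passes through the saddle point; each barrier is taken from the minimum at the reactant end of the path. A barrier with zero-point energy is the electronic barrier plus the change in the energy that vibrations retain at absolute zero. -1.6 kcal/mol: that is the correction of this step, whose barrier is 79.7 kcal/mol in electronic energy and 78.1 kcal/mol with zero-point energy. -1.6 kcal/mol is the median correction over 107 of the class's steps, and -2.5 kcal/mol to -1.0 kcal/mol holds four in five of them; the step told here lies inside that range. On a further step of the class take 1.6 kcal/mol off the electronic barrier and keep a margin of 0.9 kcal/mol: that held in at least four of five counted steps. Applied here the rule yields 78.1 kcal/mol, the calculation 78.1 kcal/mol; that leaves 0.0 kcal/mol, which is inside the margin.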